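`C[Si](C)(C)[C:1](C)=[N+:9]=[N-:8].Cl[C:2]#[CH:5]`

Five atoms, C1, N9, N8, C2 and C5, make up the ring of reacting atoms at the saddle point, and every bond change of this step lies inside it. Drawn out from left to right, the step is `C[Si](C)(C)[C:1](C)=[N+:9]=[N-:8].Cl[C:2]#[CH:5]>>C[Si](C)(C)[C@:1]1(C)[N:9]=[N:8][C:2](Cl)=[CH:5]1`. As drawn, from left to right, this step is a 1,3-dipolar cycloaddition of a diazo compound to an alkyne.

Start with the diazo compound, `C[C:1](=[N+:9]=[N-:8])[Si](C)(C)C`. Its carbon, C1, carries a methyl group and a trimethylsilyl group, which means a silicon with three methyl groups of its own, bonded directly to C1. C1 bears no hydrogen. From C1 the chain runs through N9 to the terminal N8. Double bonds link C1 to N9 and N9 to N8, with a formal plus on N9 and a formal minus on N8. The partner, `[CH:5]#[C:2]Cl`, is chloroacetylene: two carbons joined by a triple bond, C2 with the chlorine and C5 with the hydrogen. Neither molecule holds a ring as drawn.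

The ends of the three-atom chain are C1 and N8, and the two alkyne carbons are C5 and C2. The pairing as drawn: C1 meets the hydrogen-bearing C5, and N8 meets the chlorine-bearing C2. Two bonds form, C1-C5 and N8-C2. C1-N9 drops to a single bond. C5-C2 is a triple bond on the left and a double bond on the right. Nothing breaks.

New on the right is a five-membered ring with no formal charges and a nitrogen-nitrogen double bond in it. C1 now holds four single bonds, to the methyl group, the silicon, N9 and C5, and it is a stereocentre, drawn as one configuration. C2 now bears the chlorine and N8, while C5 keeps its hydrogen.

Both barriers count from the separated molecules, at B3LYP-D3(BJ)/def2-SVP, with geometries and harmonic frequencies of that level, as ideal gases at 298.15 K and 1 atm each; in this class two molecules meet at the saddle point. A Gibbs free energy of activation adds to the electronic barrier the changes in zero-point energy, thermal enthalpy and, times minus the temperature, entropy. A correction of +13.4 kcal/mol leads from 10.8 kcal/mol in electronic energy to 24.2 kcal/mol in free energy. The entropy term alone comes to +13.3 kcal/mol: at the saddle point two molecules move as one unit, and free motion has turned into vibration. 227 reactions of the class are counted: their median correction is +12.8 kcal/mol, and four of five run from +11.6 kcal/mol to +14.4 kcal/mol; here it lies inside that range. What to try on a further reaction of the class: add 12.8 kcal/mol, allow a margin of 1.6 kcal/mol; at least four cases in five stayed inside that. For this reaction the sum is 23.6 kcal/mol, the computed barrier 24.2 kcal/mol: a gap of 0.6 kcal/mol, inside the margin.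

How often such an estimate holds was counted on some computed cases of the class; for further cases it may hold less often.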